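`CC/[CH:2]=[N+:5](\C)[CH2-:7].C1CC1[C:8]#[CH:9]`

Two bonds have to be made, C2-C9 and C7-C8, and I set them against the drawing: `CC/[CH:2]=[N+:5](\C)[CH2-:7].C1CC1[C:8]#[CH:9]>>CC[C@@H:2]1[N:5](C)[CH2:7][C:8](C2CC2)=[CH:9]1`. As drawn, from left to right, this step is a 1,3-dipolar cycloaddition of an azomethine ylide to an alkyne.

I start with the first partner, `[CH2-:7]/[N+:5](C)=[CH:2]/CC`. C2 carries the ethyl group and one hydrogen, and it is double-bonded to N5. N5 carries the methyl group and the positive formal charge. C7 is the methylene end, bonded to N5, and it holds the negative formal charge. So N5 stands in the middle of a chain of three atoms, with C2 at one end and C7 at the other.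

Now the second partner, `[CH:9]#[C:8]C1CC1`. C8 carries the cyclopropyl group. C9 is the terminal carbon, with its one hydrogen. C9-C8 is drawn as a triple bond.

The labels fix the pairing. C2, the ethyl-bearing end, goes to C9, the terminal carbon. C7, the methylene end, goes to C8, the cyclopropyl-bearing carbon. I check that against `CC[C@H:2]1[CH:9]=[C:8](C2CC2)[CH2:7][N:5]1C`. There C2, N5, C7, C8 and C9 make a ring of five atoms. C2-N5 drops to a single bond. C9-C8 is drawn as a double bond. N5 keeps its methyl group and carries no formal charge, and neither does C7. C2 is a stereocentre as drawn.

The drawing is done, and I turn to the path. I fix the conventions now: unless the sentence names something else, read every energy as electronic energy at B3LYP-D3(BJ)/def2-SVP in the gas phase and every barrier as measured from the complex of the two partners. Also, bond orders are Wiberg bond orders in the IAO basis.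

Where does the transition state lie? The transition state lies at 25% of the stretch of the path in which the bonds change. I look at C2-C9 and C7-C8 at this place. 25% into the stretch of the path in which the bonds change, the electronic energy at B3LYP-D3(BJ)/def2-SVP in the gas phase stands at 2.1 kcal/mol above the complex of the two partners; C2-C9 is 2.54 Å long (bond order 0.17), C7-C8 is 2.59 Å long (0.16).

How high is the barrier? The calculation gives a 2.1 kcal/mol barrier above the complex of the two partners, in electronic energy at B3LYP-D3(BJ)/def2-SVP in the gas phase. Beside it stands a 3.0 kcal/mol barrier above the complex of the two partners, in electronic energy at ωB97M-V/def2-TZVP//B3LYP-D3(BJ)/def2-SVP in the gas phase.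

How far have the two forming bonds come at the transition state? At the transition state the two forming bonds stand, on average, at 16% of their change in bond order; under 40% counts as early and over 60% as late, so it is early; the per cent of the stretch measures something else, the place on the way. Along the path the bonds change in one stage.

I go on along the path and look at C2-C9 and C7-C8 once more. 97% into the stretch of the path in which the bonds change, the electronic energy at B3LYP-D3(BJ)/def2-SVP in the gas phase stands at 57.7 kcal/mol below the complex of the two partners; C2-C9 is 1.72 Å long (bond order 0.92), C7-C8 is 1.60 Å long (0.94). The path goes on beyond the point at 97% of that stretch: the energy there is still 20.3 kcal/mol above the minimum at the product end of the path. The calculation puts the whole step at a -78.0 kcal/mol reaction energy between the minima at the two ends of the path, in electronic energy at B3LYP-D3(BJ)/def2-SVP in the gas phase.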